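Look at what sits on the reacting atoms: `CCC(=O)[N:8]=[S@@:5](CC)[CH2:6][CH3:3]>>CCC(=O)[NH:8][S:5]CC.[CH2:6]=[CH2:3]`. The step drawn here, read from left to right, is a syn elimination of a sulfilimine over five centres, the nitrogen taking the beta hydrogen, giving an alkene and a sulfenamide.

What do you see on the left? You see one molecule, a sulfilimine. A propanoyl group stands on N8, and its carbonyl carbon is the neighbour of N8 on the side away from sulfur. S5 carries N8 and two ethyl groups. In the reacting ethyl group, C6 is the methylene carbon on S5, and C3 is the methyl carbon that holds H3.

Which bonds change? H3 passes from C3 to N8: H3-C3 breaks and H3-N8 forms. In the same step, C6-S5 breaks, and C3-C6 rises to a double bond. The link between sulfur and nitrogen is drawn double on the left and single on the right.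

And what stands on the right? You have two molecules. One is ethene, built from C3 and C6. The other is the sulfenamide, in which N8 bears the former H3, the propanoyl group and S5, and S5 has two neighbours, N8 and an ethyl group.

Barriers are heights above the reactant at its lowest located minimum; one level serves throughout, B3LYP-D3(BJ)/def2-SVP, and the energies are electronic; a solvent model enters by single points alone, on the geometries optimised in the gas phase. This step has a barrier of 24.8 kcal/mol in the gas phase and one of 28.2 kcal/mol in a conductor-like polarizable continuum model of acetonitrile: the change of medium shifts the barrier by +3.4 kcal/mol. With 75 steps of this class counted, a median shift of +3.2 kcal/mol is found, and a span of +1.2 kcal/mol to +4.6 kcal/mol for eight of ten; this step belongs to those counted and lies within that span. If a further step of this class is in question, the class's rule gives that step's barrier in the conductor-like model of acetonitrile as the one in the gas phase plus 3.2 kcal/mol, plus or minus 2.0 kcal/mol, the farthest that the span runs from its median; that margin is on the change of medium alone; more than half of the median shift is margin here (2.0 kcal/mol of 3.2 kcal/mol): the direction carries to a further step, the size much less so. Carried out on this step, the rule gives 24.8 kcal/mol plus 3.2 kcal/mol, that is 28.0 kcal/mol, beside 28.2 kcal/mol computed in the conductor-like model of acetonitrile; the two lie 0.2 kcal/mol apart, inside the margin; without the 3.2 kcal/mol of the rule the gap is 3.4 kcal/mol. On the same geometries the more reliable ωB97M-V/def2-TZVP gives this step a gas-phase barrier of 35.8 kcal/mol.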